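`CO[B:1](OC)[C@@H:6]1[CH:7]=[CH:2][CH:8]=[C:4]1Br>>CO[B:1](OC)[C@H:7]1[CH:6]=[C:4](Br)[CH:8]=[CH:2]1`

`CO[B:1](OC)[C@H:6]1[CH:7]=[CH:2][CH:8]=[C:4]1c1ccncc1>>CO[B:1](OC)[C@@H:7]1[CH:6]=[C:4](c2ccncc2)[CH:8]=[CH:2]1`

The pair shown is made of two reactions of a single class: from left to right as drawn, a [1,5]-sigmatropic shift of a boryl group around a cyclopentadiene ring each time.

Both the bromo member and the 4-pyridyl member are built on one frame: a five-membered carbon ring of C6, C7, C2, C8 and C4, carrying a dimethoxyboryl group through its boron, B1. On the left-hand side of each drawing, B1 is bonded to C6, the ring carbon with no double bond, and the ring has its double bonds at C7-C2 and C8-C4. On the right-hand side, B1-C7 is the new bond and B1-C6 is gone. C6-C4 and C2-C8 rise to double bonds, and C7-C2 and C8-C4 drop to single bonds. Those changes are drawn alike in the two members. What differs is the group on C4: a bromine atom in the bromo member, and in the 4-pyridyl member a pyridine ring, bonded through the ring carbon opposite its nitrogen. That group stands on an atom whose bonds change: C4 is an end of C6-C4 and of C8-C4. On the left-hand side, C4 is next to C6, the carbon bonded to B1. On the right-hand side, C4 is two ring bonds from C7, the carbon bonded to B1, with C6 between them.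

What is compared throughout is the reaction energy at B3LYP-D3(BJ)/def2-SVP in the gas phase; two reaction energies within 1.0 kcal/mol of each other are too close to call; otherwise the more negative one is named as the lower; right-hand side less left-hand side, taken between the reactant and the product, each at its lowest located minimum: that is either member's reaction energy; neither kind of energy has structures of its own: structures and harmonic frequencies are those of B3LYP-D3(BJ)/def2-SVP; free energy is meant at 298.15 K, with each molecule as an ideal gas at 1 atm.

The reaction energies in electronic energy are -0.7 kcal/mol (the bromo member) and 3.6 kcal/mol (the 4-pyridyl member), so that the bromo member lies 4.3 kcal/mol lower.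

In free energy, -0.9 kcal/mol is computed as the reaction energy of the bromo member, 2.5 kcal/mol as that of the 4-pyridyl member; the bromo member's reaction energy is the lower of the two, by 3.4 kcal/mol.

Subtracting the bromo member's reaction energy from the 4-pyridyl member's gives the energy of a formal exchange: the 4-pyridyl member's reaction forwards, the bromo member's backwards.

As the kind of energy changes, the bromo member's reaction energy shifts by -0.2 kcal/mol, the 4-pyridyl member's by -1.1 kcal/mol: the difference goes from +4.3 kcal/mol to +3.4 kcal/mol, a change of 0.9 kcal/mol.

From 50 reactions of this class 65 pairs were formed and counted: a pair's difference changes by a median of 0.3 kcal/mol, against 0.3 kcal/mol for a reaction energy alone, both as sizes; in eight pairs out of ten the change is 0.7 kcal/mol or less; of 47 pairs with a lower member in electronic energy, that member is still the lower in free energy in 42, the other one in none, and the call is too close in 5; that count includes this pair.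

Looking ahead to the next pair of this class, estimate the difference in free energy by the one in electronic energy; eight times out of ten the two lie within 0.7 kcal/mol; in 42 of the 47 ranked pairs the lower member stays the same; for a single reaction energy the median shift, 0.3 kcal/mol, is not above the 0.3 kcal/mol by which a difference changes; the 0.7 kcal/mol reflects how the differences scatter, not how accurate the harmonic treatment is.

In this pair the difference changes by 0.9 kcal/mol, outside the rule's 0.7 kcal/mol; the ranking is the same both times: the bromo member lies lower in electronic energy and in free energy.

How often such an estimate holds was counted on some computed cases of the class; for further cases it may hold less often.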